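`CC(C)(C)[N+:4](=[CH2:7])[O-:1].N#C/[CH:2]=[CH:9]/C#N`

Start with the ring of five atoms in which the bonds change: N4, C7, C2, C9 and O1, taken in that order around the ring. Keep those five labels in front of you as you read the reaction as drawn: `CC(C)(C)[N+:4](=[CH2:7])[O-:1].N#C/[CH:2]=[CH:9]/C#N>>CC(C)(C)[N:4]1[CH2:7][C@H:2](C#N)[C@@H:9](C#N)[O:1]1`. What kind of step is this? The step drawn here, read from left to right, is a 1,3-dipolar cycloaddition of a nitrone to an alkene.

Now read the left-hand side with me. In the nitrone, N4 carries a tert-butyl group and a formal positive charge. It is joined to C7, a methylene end, by a double bond, and to O1, which carries a formal negative charge, by a single bond. So you have three atoms in a row, O1, N4 and C7, and your eye belongs on the two outer ones. In the other molecule, C2 and C9 are joined by a double bond, and each of these carbons bears one hydrogen and one cyano group.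

Now the right-hand side. Count around it and you meet the same five atoms, closed into one ring, with the tert-butyl group still on N4 and a cyano group on each of C2 and C9. The formal charges on N4 and O1 are gone. To get there, two bonds form, C7-C2 and O1-C9. C7-N4 drops to a single bond, and C2-C9 drops to a single bond.

All of that you can read from the drawing alone. What the drawing leaves open is how the energy runs along the path and where on it the transition state lies.

Two conventions for what comes next. Unless the sentence names something else, read every energy as electronic energy at B3LYP-D3(BJ)/def2-SVP in the gas phase and every barrier as measured from the complex of the two partners. The charges are IAO charges and the bond orders are of Wiberg's kind, in the IAO basis.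

How does the path run? The path has a single stage.

Put your finger on C7 and C2, then on O1 and C9. Where do they stand near the start of the stretch? Once 4% of the stretch of the path in which the bonds change lies behind, the electronic energy at B3LYP-D3(BJ)/def2-SVP in the gas phase has come to 2.5 kcal/mol above the complex of the two partners; C7-C2 measures 2.64 Å (bond order 0.09), O1-C9 measures 2.40 Å (0.11).

Where does the transition state lie? 53% of the stretch of the path in which the bonds change lies before the transition state. Early or late is judged here by the bond orders: on average the two forming bonds have come 46% of their way at the transition state (early under 40%, late over 60%), which makes it central; the place on the way, in per cent of the stretch, is a second measure.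

How high is it? The calculation gives a barrier of 11.7 kcal/mol at B3LYP-D3(BJ)/def2-SVP in the gas phase, in electronic energy, above the complex of the two partners. Beside that barrier stands a barrier of 13.0 kcal/mol at ωB97M-V/def2-TZVP//B3LYP-D3(BJ)/def2-SVP in the gas phase, in electronic energy, above the complex of the two partners.

Now return to C7-C2 and O1-C9. Once 99% of the stretch of the path in which the bonds change lies behind, the electronic energy at B3LYP-D3(BJ)/def2-SVP in the gas phase has come to 6.5 kcal/mol below the complex of the two partners; C7-C2 measures 1.59 Å (bond order 0.91), O1-C9 measures 1.53 Å (0.88). The point at 99% of that stretch is not the path's end: its energy stands 4.0 kcal/mol above the minimum at the product end of the path. The step as drawn comes with a -10.5 kcal/mol reaction energy at B3LYP-D3(BJ)/def2-SVP in the gas phase, in electronic energy, between the minima at the two ends of the path.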